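`C/[CH:7]=[C:6](/C)[C:2](=[O:5])[NH2:9]`

Four atoms make up the ring in which the bonds change: N9, C2, C6 and C7. In the reactant `C/[CH:7]=[C:6](/C)[C:2](=[O:5])[NH2:9]` the nitrogen N9 is bonded to the carbonyl carbon C2, C2 to C6, and C6 by a double bond to C7. In the product `C[C@H:7]([C:6](C)=[C:2]=[O:5])[NH2:9]` the nitrogen stands on C7. N9-C7 forms and C2-N9 breaks, and the amino group has moved across the three-carbon chain.

What is changed between the two reactions? One hydrogen on N9 is replaced by a methyl group, which gives `C/[CH:7]=[C:6](/C)[C:2](=[O:5])[NH:9]C` as the second reactant. The varied group sits directly on a reacting atom, the very atom that gives up one bond and takes on another. How high is the climb through a ring of four atoms, and what does the methyl group do to it?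

For the energies, what follows is electronic energy at ωB97M-V/def2-TZVP on geometries from B3LYP-D3(BJ)/def2-SVP in the gas phase wherever nothing else is named, with each barrier counted from the minimum at the reactant end of the path. The calculation gives a clear statement on the change: going from the hydrogen member to the methyl member lowers the barrier in electronic energy above the minimum at the reactant end of the path at ωB97M-V/def2-TZVP//B3LYP-D3(BJ)/def2-SVP in the gas phase by 2.5 kcal/mol, from 62.4 kcal/mol to 59.9 kcal/mol.

What does the transition state look like in each member? The methyl group stands on N9. The new bond from that atom to C7 is the one to ask about at the start. According to the calculation, N9-C7 at the transition state of the hydrogen member, 1.95 Å, and that bond at the transition state of the methyl member, 1.97 Å, are about the same.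

And the bond that N9 gives up? The calculation finds that C2-N9 at the transition state of the hydrogen member, 1.54 Å, and N9-C2 at the transition state of the methyl member, 1.54 Å, are about the same. Within the hydrogen member, C2-N9 at the transition state of the hydrogen member, 1.54 Å, is shorter than N9-C7, 1.95 Å.

How far has each bond come in its change? For this question, bond orders are Wiberg bond orders in the IAO basis, at B3LYP-D3(BJ)/def2-SVP. By that count, at the transition state of the hydrogen member, C2-N9 is less advanced than N9-C7. For the two bonds averaged, the calculation finds that the mean share of their change in bond order that the two forming and breaking bonds have made at the transition state of the hydrogen member, 41%, and that at the transition state of the methyl member, 41%, are about the same.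

How evenly do the bonds of the ring change? On this count, the synchronicity at the transition state of the hydrogen member, 0.75, and that at the transition state of the methyl member, 0.75, are about the same. As for the place of the saddle point along the path, the transition state is central in both members.

Where does the step end? The product holds a chain C6, C2, O5 with two double bonds in a row, and the nitrogen now on C7. The calculation finds that the reaction energy in electronic energy between the minima at the two ends of the path at ωB97M-V/def2-TZVP//B3LYP-D3(BJ)/def2-SVP in the gas phase for the hydrogen member, 22.7 kcal/mol, is lower than that for the methyl member, 25.8 kcal/mol.

What do the geometry's own energies say of the two climbs? The calculation gives a barrier for the hydrogen member of 60.8 kcal/mol in electronic energy above the minimum at the reactant end of the path at B3LYP-D3(BJ)/def2-SVP in the gas phase. Beside it stands a barrier for the methyl member of 58.7 kcal/mol in electronic energy above the minimum at the reactant end of the path at B3LYP-D3(BJ)/def2-SVP in the gas phase.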